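`Clc1ccc(/[CH:1]=[S+:3]/[O-:2])cc1.CS[CH:8]=[CH2:7]`

Ring first. Five atoms carry the change: C1, S3 and O2 from one partner, C7 and C8 from the other. I write the reaction down: `Clc1ccc(/[CH:1]=[S+:3]/[O-:2])cc1.CS[CH:8]=[CH2:7]>>CS[C@@H:8]1[C@H:1](c2ccc(Cl)cc2)[S:3][O:2][CH2:7]1`. The step drawn here, read from left to right, is a 1,3-dipolar cycloaddition of a sulfine (a thiocarbonyl oxide) to an alkene.

I read the left side, one partner at a time. The sulfine `Clc1ccc(/[CH:1]=[S+:3]/[O-:2])cc1` has C1 doubly bonded to S3, and S3 singly bonded to O2. S3 carries the formal plus charge and O2 the formal minus charge. C1 also holds a hydrogen and the chlorophenyl group. The alkene `CS[CH:8]=[CH2:7]` has C8 doubly bonded to C7. The methylthio group stands on C8, and C7 is a methylene end.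

Now the right side. The product `CS[C@@H:8]1[C@H:1](c2ccc(Cl)cc2)[S:3][O:2][CH2:7]1` is a ring of five atoms, with C1 bonded to S3, S3 to O2, O2 to C7, C7 to C8 and C8 back to C1. The chlorophenyl group stays on C1 and the methylthio group stays on C8. S3 and O2 carry no formal charge on this side.

I count the drawn changes. Two bonds form: C1-C8 and O2-C7. C1-S3 drops to a single bond. C8-C7 drops to a single bond. So the methylene end ends up on oxygen, and the carbon with the sulfur group ends up on the carbon with the aryl ring. I note the shape too: the calculation has this transition state endo, with the methylthio group as the reference group.

I need my conventions now. Barriers are counted from the complex of the two partners; unless something else is named they are given in electronic energy, in the gas phase, at B3LYP-D3(BJ)/def2-SVP. The charges are IAO charges and the bond orders are of Wiberg's kind, in the IAO basis. Along the path the bonds change in one stage.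

I look at the two pairs of atoms that must join, C1 with C8 and O2 with C7. At 2% of the stretch of the path in which the bonds change the electronic energy at B3LYP-D3(BJ)/def2-SVP in the gas phase is 5.2 kcal/mol above the complex of the two partners, with C1-C8 at 2.80 Å (bond order 0.04), O2-C7 at 2.52 Å (0.07).

Where does the transition state lie? The transition state comes at 48% of the stretch of the path in which the bonds change. I take C1-C8 and O2-C7 again at that spot. At 48% of the stretch of the path in which the bonds change the electronic energy at B3LYP-D3(BJ)/def2-SVP in the gas phase is 15.8 kcal/mol above the complex of the two partners, with C1-C8 at 2.36 Å (bond order 0.31), O2-C7 at 1.97 Å (0.43).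

How high is the barrier? The calculation gives a barrier in electronic energy above the complex of the two partners at B3LYP-D3(BJ)/def2-SVP in the gas phase that comes to 15.8 kcal/mol. Beside it stands a barrier in electronic energy above the complex of the two partners at ωB97M-V/def2-TZVP//B3LYP-D3(BJ)/def2-SVP in the gas phase that comes to 24.6 kcal/mol.

How much of the change in bond order stands at the transition state? The two forming bonds have made 38% of their change in bond order at the transition state, on average: by that measure (under 40% early, over 60% late) it is early; where it lies on the way, in per cent of the stretch, is another measure.

The point at 48% of the stretch of the path in which the bonds change is not the path's end: its energy stands 45.2 kcal/mol above the minimum at the product end of the path. The calculation gives a -29.4 kcal/mol reaction energy in electronic energy between the minima at the two ends of the path at B3LYP-D3(BJ)/def2-SVP in the gas phase.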